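In `Cl[C:1]([CH:6]=[C:7]=[O:9])=[O:10].FC(F)[CH:4]=[O:3]>>FC(F)[C@H:4]1[O:10][C:1](Cl)=[CH:6][C:7](=[O:9])[O:3]1`, the two bonds that form are O10-C4 and C7-O3, while O10-C1, C6-C7 and C4-O3 each drop to a single bond and C1-C6 rises to a double bond.

As drawn, from left to right, this step is a [4+2] cycloaddition of an alpha-oxoketene with a carbonyl compound to a 1,3-dioxin-4-one.

Nothing has to be broken outright: every pair of atoms bonded in the two reactants is still bonded in the product, and what the drawn structures add is the two new links and a shift of the double bonds.

Start with the ketene. C1 is an acid chloride carbon: it carries the chlorine, the doubly bonded O10 and C6. C6 carries one hydrogen and stands between C1 and C7. C7 is the ketene carbon, doubly bonded to C6 and to O9, and it carries no hydrogen. The aldehyde is difluoroacetaldehyde: C4 carries one hydrogen and a difluoromethyl group, and it is doubly bonded to O3.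

The two molecules are joined at two pairs of atoms. The acid chloride oxygen O10 is linked to the aldehyde carbon C4, and the aldehyde oxygen O3 is linked to the ketene carbon C7. Four atoms of the new ring, O10, C1, C6 and C7, come from the ketene, and two, O3 and C4, come from the aldehyde, which gives a product ring of six members.

In the product, C4 stands between the ring oxygens O3 and O10 and keeps its hydrogen and its difluoromethyl group; it is now a saturated carbon, drawn with a defined configuration. C1 keeps the chlorine and is doubly bonded to C6, and O10 links it to C4. C6 keeps its hydrogen. C7 keeps O9 as a carbonyl oxygen and is singly bonded to O3, so C7, O9 and O3 make up a ring ester group. The substituents at the reacting atoms, as drawn, are therefore the chlorine on C1, a hydrogen on C6, and a hydrogen and the difluoromethyl group on C4, whose two fluorines stand on the carbon attached to C4.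

At B3LYP-D3(BJ)/def2-SVP in the gas phase: electronic energies, counted from the complex of the two partners; a bond's progress is the share made of its change in Wiberg bond order between the path's two ends.

The step has a barrier of 7.4 kcal/mol and a reaction energy of -16.0 kcal/mol.

The saddle point in numbers: O10-C4 2.08 Å (bond order 0.22) and C7-O3 1.91 Å (bond order 0.33).

28%: so far, on the mean, the two forming bonds have come at the saddle point; over 136 steps of the class, computed alike, the median is 24%, and the middle eight tenths run from 19% to 32%: this step lies inside that span.

Of these steps the half with a reaction energy of -22.6 kcal/mol or under has its saddle points at a median of 22%, the other half at 27%: in this class the bonds have come less far at the saddle points of the more downhill steps; this step is of the less downhill half.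

Three classes computed alike, in the order of their median reaction energies, each with that median and with the median of how far the bonds have come at its saddle points: a gas-phase insertion of a singlet carbene into the O-H bond of a single alcohol molecule, 84 steps: -62.1 kcal/mol, 50%; this step's class, 136 steps: -22.6 kcal/mol, 24%; a four-centre elimination of a hydrogen halide, 60 steps: +14.1 kcal/mol, 50%.

A next step of this step's class has 8 points to allow for around the class's median: eight of ten or more of its steps keep within that; less far the more downhill that next step is.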